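How close can someone get to this step's barrier and bond lengths by looking at the structures alone?

Let us start with what the forecaster could see, and what not. It could see the structures, the bonds that change, the level, the medium and what was asked. It could see no number of the calculation. You can take the same position, so here is the step as drawn: `C[C:9]1=[CH:4][CH:5]=[CH:6]C1.FC(F)[CH:3]=[O:8]>>C[C@:9]12C[C@H:6]([CH:5]=[CH:4]1)[O:8][C@@H:3]2C(F)F`. The step drawn here, read from left to right, is a hetero-Diels-Alder reaction of a diene with a heterodienophile. Partner A is `C[C:9]1=[CH:4][CH:5]=[CH:6]C1`, which bears C4, C5, C6 and C9, and partner B is `[O:8]=[CH:3]C(F)F`, which bears C3 and O8.

Read the drawing atom by atom. Two bonds form, C9-C3 and C6-O8. C4-C5 rises to a double bond. C9-C4 and C5-C6 each drop to a single bond, and C3-O8 drops to a single bond as well. The methyl group stands on C9, and the difluoromethyl group stands on C3.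

Now follow the forecaster's reasoning. The forecaster reasoned that the difluoromethyl group would make C3 a good electrophile, so the bond to C9 should be the more developed one. It judged O8 a poorer partner for C6 at this stage, and it expected the carbon-oxygen bond to stay long. The forecaster guessed a length for each forming bond on these lines. For the barrier, the forecaster thought the ring of partner A should be a compliant diene because its ends would already be held close together. The forecaster reasoned that the electron-poor aldehyde would be a reasonably good partner, but it also thought a carbonyl group would be a less willing dienophile than an alkene. The forecaster pictured one bond partly formed and the other weakly developed, and it judged the transition state central.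

So what does the calculation make of all this? We can take it one item at a time, beginning with the geometry. At the transition state the reacting atoms form a ring of six atoms, and the shape is endo, with difluoromethyl as the reference group. The saddle point carries a single imaginary frequency of 493i cm-1, and along the path the bonds change in one stage.

Take the carbon-carbon bond now forming. The optimised structure has C9-C3 at 1.99 Å at the transition state. The forecast of 2.05 Å for C9-C3 was 0.06 Å too long, which counts as a hit. The carbon-oxygen bond now forming stands with C6-O8 at 2.08 Å. The forecast of 2.35 Å for C6-O8 was 0.27 Å too long. For comparison, the finished bonds have C9-C3 at 1.57 Å at the product end of the path and C6-O8 at 1.46 Å.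

Lengths are one measure, and bond orders are another. Here by bond order is meant the Wiberg bond order in the IAO basis, by charge the IAO charge, at B3LYP-D3(BJ)/def2-SVP. The saddle point has C9-C3 with a bond order of 0.49 at the transition state and C6-O8 with a bond order of 0.33. Along the diene chain the calculation finds C4-C5 with a bond order of 1.46, C9-C4 with a bond order of 1.30 and C5-C6 with a bond order of 1.41. The carbonyl of partner B has C3-O8 with a bond order of 1.41. C9-C3 has covered 51% of the way to its product bond order, and C6-O8 has covered 36% of the way to its product bond order. The two forming bonds have made 43% of their change in bond order on average. As to where the transition state stands along the path, the blind forecast that the transition state would be central holds: the transition state is central.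

Charge passes between the partners at this point. Partner A has given up 0.31 e of charge at the transition state, and partner B has taken up 0.31 e of charge at the transition state. On the frontier orbitals, the gap from the HOMO of partner B to the LUMO of partner A at B3LYP-D3(BJ)/def2-SVP, 7.4 eV, is larger than the gap from the HOMO of partner A to the LUMO of partner B at B3LYP-D3(BJ)/def2-SVP, 3.8 eV.

We can now turn to the energies, where the level is ωB97M-V/def2-TZVP//B3LYP-D3(BJ)/def2-SVP in the gas phase, the energies are given in electronic energy and a barrier is counted from the separated molecules, unless something else is named. Over the whole step the calculation has a reaction energy of -18.6 kcal/mol in electronic energy between the separate, relaxed molecules of the two sides at ωB97M-V/def2-TZVP//B3LYP-D3(BJ)/def2-SVP in the gas phase. The cost of reaching the saddle point can be split up by partner. The 22.3 kcal/mol of electronic energy to distort partner A, the 15.7 kcal/mol of electronic energy to distort partner B and the electronic interaction energy of -29.5 kcal/mol between them add up to the barrier of 8.5 kcal/mol in electronic energy above the separated molecules at B3LYP-D3(BJ)/def2-SVP in the gas phase.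

And how high is the barrier itself? Level after level on the same structures (the saddle point and the minima on both sides, from B3LYP-D3(BJ)/def2-SVP), the barrier in electronic energy above the separated molecules in the gas phase reads 8.5 kcal/mol at B3LYP-D3(BJ)/def2-SVP, 11.3 kcal/mol at M06-2X/6-311+G(d,p), 5.6 kcal/mol at PBE0-D3(BJ)/def2-SVP, 9.4 kcal/mol at PBE0-D3(BJ)/def2-TZVP and 12.8 kcal/mol at ωB97M-V/def2-TZVP. The blind forecast of 22.0 kcal/mol for the barrier in electronic energy above the separated molecules at ωB97M-V/def2-TZVP//B3LYP-D3(BJ)/def2-SVP in the gas phase was 9.2 kcal/mol too high.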